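`[N-:4]=[N+:8]=[O:7].CC(C)(C)[CH:6]=[CH2:3]>>CC(C)(C)[C@H:6]1[O:7][N:8]=[N:4][CH2:3]1`

`[N-:4]=[N+:8]=[O:7].C[Si](C)(C)O[CH:6]=[CH2:3]>>C[Si](C)(C)O[C@@H:6]1[O:7][N:8]=[N:4][CH2:3]1`

The pair shown is made of two reactions of a single class: each time, from left to right as drawn, a 1,3-dipolar cycloaddition of nitrous oxide to an alkene.

Same in both: the left-hand side holds nitrous oxide, an open chain of N4, central N8 and O7, drawn with a formal negative charge on N4 and a formal positive charge on N8. Its partner in each case has an alkene unit, C6 double-bonded to C3, with C3 as the methylene end. The right-hand side of each is one molecule, a ring of five atoms running C6, O7, N8, N4, C3 and back to C6, drawn with no formal charges. Two bonds form: O7-C6 and N4-C3. O7-N8 drops to a single bond, and so does C6-C3. No pair of atoms loses its connection outright. Now the one group that changes. The tert-butyl member has a tert-butyl group, joined to C6 through its central carbon. The trimethylsiloxy member has a trimethylsiloxy group, joined to C6 through its oxygen, with the silicon beyond that oxygen. On both sides of each reaction the group stands directly on C6, an atom whose bonds change, and next to C3: an alkene carbon on the left, a ring carbon bonded to O7 on the right.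

Two reaction energies within 1.0 kcal/mol of each other are too close to call; otherwise the more negative one is named as the lower; structures are not part of the comparison: reactants and products are those of B3LYP-D3(BJ)/def2-SVP, and so are the harmonic frequencies; the level B3LYP-D3(BJ)/def2-SVP and the gas phase are common to the four reaction energies; either member's reaction energy is a difference between the separate, relaxed molecules of the two sides: right-hand side less left-hand side; zero-point correction means adding, for each molecule, the energy that its harmonic vibrations keep at absolute zero.

The tert-butyl member has a reaction energy of -10.6 kcal/mol in electronic energy, the trimethylsiloxy member one of -12.5 kcal/mol: the trimethylsiloxy member is lower in reaction energy by 1.9 kcal/mol.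

For the reaction energy in the zero-point-corrected energy the calculation returns -7.4 kcal/mol for the tert-butyl member and -9.3 kcal/mol for the trimethylsiloxy member; the difference comes to 1.9 kcal/mol, and the lower value belongs to the trimethylsiloxy member.

The difference, the trimethylsiloxy member's reaction energy less the tert-butyl member's, is what a formal exchange would cost or give: the trimethylsiloxy member's reaction forwards together with the tert-butyl member's backwards.

On going from electronic energy to the zero-point-corrected energy the reaction energy of the tert-butyl member shifts by +3.2 kcal/mol, the one of the trimethylsiloxy member by +3.2 kcal/mol; the difference is -1.9 kcal/mol both times: unchanged to the tenth.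

For this class the count runs over 242 pairs, which draw on 211 reactions: a reaction energy shifts by 3.2 kcal/mol in the median, a difference by 0.2 kcal/mol (sizes only); eight in ten differences change by 0.3 kcal/mol at most; a lower member can be named in electronic energy in 177 pairs: in the zero-point-corrected energy the same member is lower in 172, the other in none, and the call is too close in 5; this pair is one of the pairs counted for the class.

Looking ahead to the next pair of this class, the difference in the zero-point-corrected energy can be put equal to the one in electronic energy, a rule that is off by 0.3 kcal/mol or less eight times out of ten; the lower member stays the lower in 172 of 177 pairs that can be ranked; single reaction energies are shifted at least twice as much, 3.2 kcal/mol against 0.2 kcal/mol in the median; what is measured is the change of the kind of energy, not the error of the harmonic treatment.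

The rule holds exactly here: the difference is the same to the tenth at both settings; in electronic energy as in the zero-point-corrected energy, the lower reaction energy belongs to the trimethylsiloxy member.

How often such an estimate holds was counted on some computed cases of the class; for further cases it may hold less often.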